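`C/[CH:7]=[CH:9]/[CH:4]=[CH:5]/Cl.FC(F)(F)[CH:3]=[O:6]>>C[C@@H:7]1[CH:9]=[CH:4][C@H:5](Cl)[C@@H:3](C(F)(F)F)[O:6]1`

`CO/[CH:5]=[CH:4]/[CH:9]=[CH:7]/C.FC(F)(F)[CH:3]=[O:6]>>CO[C@@H:5]1[CH:4]=[CH:9][C@H:7](C)[O:6][C@H:3]1C(F)(F)F`

Each of the two reactions drawn here, read from left to right, is a hetero-Diels-Alder reaction of a diene with a heterodienophile.

Same in the chloro member and the methoxy member: the partner is trifluoroacetaldehyde, with C3 as its carbonyl carbon, O6 as its oxygen and a trifluoromethyl group on C3. Also the same is the open-chain diene frame, with double bonds C9-C7 and C5-C4 joined through C4-C9, and a methyl group on C7.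

Both reactions make the same new bonds: C5-C3 forms and C7-O6 forms, so the carbon and the oxygen of the aldehyde bridge the two ends of the diene. C3-O6 drops to a single bond, C9-C7 and C5-C4 each drop to a single bond, and C4-C9 rises to a double bond. Every atom of the two reactants stays in the product.

The one group changed sits on C5: a chlorine atom in the chloro member, a methoxy group bound through its oxygen in the methoxy member. C5 is an end of the diene and takes the new bond to C3, so the changed group stands directly on an atom that gains a bond.

Each product is a six-membered ring of O6, C3, C5, C4, C9 and C7. The ring carries trifluoromethyl on C3, methyl on C7, and on C5 chlorine in the chloro member's product, methoxy in the methoxy member's.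

One set of geometries, from B3LYP-D3(BJ)/def2-SVP, serves both levels; no lower barrier is named where the two lie within 1.0 kcal/mol; for either member a barrier is the height above the separated molecules; the numbers compared are electronic energies in the gas phase. For the chloro member the barrier at B3LYP-D3(BJ)/def2-SVP is 10.9 kcal/mol, for the methoxy member it is 13.1 kcal/mol; between the two lies a gap of 2.2 kcal/mol, the chloro member being the lower. At ωB97M-V/def2-TZVP one finds a barrier of 17.5 kcal/mol for the chloro member and of 19.7 kcal/mol for the methoxy member; the gap is 2.2 kcal/mol, and the lower barrier is the chloro member's. Between B3LYP-D3(BJ)/def2-SVP and ωB97M-V/def2-TZVP the two barriers move by +6.6 kcal/mol (the chloro member) and +6.6 kcal/mol (the methoxy member): taken as the methoxy member's barrier less the chloro member's, the gap is +2.2 kcal/mol before the change and after, no move to the tenth. Across 509 counted pairs of 516 reactions in this class, 5.1 kcal/mol is the median size of a barrier's move and 0.5 kcal/mol that of a gap's; eight of ten gaps move by 0.9 kcal/mol or less; the order that is called at B3LYP-D3(BJ)/def2-SVP, in 357 pairs, stands at ωB97M-V/def2-TZVP in 331, is turned round in 1 and is too close to call in 25; this pair is among those counted. When a further pair of the class is taken up, take the gap at B3LYP-D3(BJ)/def2-SVP as the estimate of the gap at ωB97M-V/def2-TZVP, usually to within 0.9 kcal/mol; against a gap's 0.5 kcal/mol, a barrier's own median move is 5.1 kcal/mol: twice as much or more; these numbers leave aside how near either level comes to the truth. Here the gap moves by 0.0 kcal/mol and so lies within the 0.9 kcal/mol that eight of ten keep; the pair's order holds: the chloro member has the lower barrier at B3LYP-D3(BJ)/def2-SVP and at ωB97M-V/def2-TZVP.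

How often such an estimate holds was counted on some computed cases of the class; for further cases it may hold less often.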